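Start with what sits at the reacting atoms, as drawn in `C[c:11]1[n:9][cH:6][cH:4][n:8][n:3]1.C/[CH:2]=[CH:7]/C(F)(F)F>>C[C@:11]12[N:9]=[CH:6][C@H:4]([N:8]=[N:3]1)[C@@H:7](C(F)(F)F)[C@@H:2]2C`. C11 carries a methyl group and has two ring nitrogens as neighbours, N3 and N9. C4, the other reacting ring atom, carries a hydrogen; its ring neighbours are N8 and C6, and C6 carries a hydrogen too. On the alkene side, C2 carries a methyl group and one hydrogen, and C7 carries a trifluoromethyl group and one hydrogen. The double bond is drawn trans. Each alkene carbon bears one group and the two groups differ, while of the two reacting ring carbons just C11 bears a group.

The partners are the azine `C[c:11]1[n:9][cH:6][cH:4][n:8][n:3]1` and the alkene `C/C=C/C(F)(F)F`. The azine is a six-membered ring of three nitrogens and three carbons, in the ring order C11, N9, C6, C4, N8, N3, with the methyl group as its one substituent. C11 and C4 stand opposite each other in that ring.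

The step drawn here, read from left to right, is a Diels-Alder reaction of an azine with an alkene.

Now the bonds, one at a time. C11-C2 forms, joining the methyl-bearing ring carbon to the methyl-bearing alkene carbon. C4-C7 forms, joining the ring carbon with the hydrogen to the carbon with the trifluoromethyl group. These are the two new bonds, and no bond breaks; everything else is a change of order. C2-C7 drops to a single bond. N3-N8 rises to a double bond, and so does N9-C6. C11-N3, C11-N9, N8-C4 and C6-C4 each drop to a single bond.

That gives the product `C[C@H:2]1[C@H:7](C(F)(F)F)[C@@H:4]2[CH:6]=[N:9][C@@:11]1(C)[N:3]=[N:8]2`, a bicyclic molecule with C11 and C4 as bridgeheads. Three bridges of two atoms link them: N3 and N8 with their double bond, N9 and C6 with theirs, and C2 and C7 with their single bond. Nothing leaves in this step, and the drawn product still holds all three nitrogens. C11 now has four non-hydrogen neighbours: its methyl group, N3, N9 and C2. C4 has N8, C6, C7 and its hydrogen. The methyl group stays on C2 and the trifluoromethyl group on C7, and C11, C4, C2 and C7 are all drawn with a defined configuration.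

A bond's progress is the share made of its change in Wiberg bond order from end to end of the path; the energies, electronic, in the gas phase, at B3LYP-D3(BJ)/def2-SVP, count from the complex of the two partners. 26.0 kcal/mol is the barrier, -6.9 kcal/mol the reaction energy. The saddle point in numbers: C11-C2 2.20 Å (bond order 0.36) and C4-C7 2.08 Å (bond order 0.43). On the mean the two forming bonds have come 43% of their way at the saddle point; the 210 steps of its class computed alike show a median of 42%, eight of ten between 39% and 44%: this step lies at the upper edge of that span. Up to a reaction energy of -7.0 kcal/mol, their median, these steps make up the more downhill half, with saddle points at a median of 41%; the other half at 43%: in this class the bonds have come less far at the saddle points of the more downhill steps; this step is of the less downhill half. The 87 classes computed alike, cut in three by their median reaction energies: in the most downhill third (-107.9 kcal/mol to -31.5 kcal/mol) the classes' saddle points lie at a median of 27%, in the middle third at 39%, in the third at the uphill end (-9.5 kcal/mol to +39.7 kcal/mol) at 51%; this step's class, at -7.0 kcal/mol, is of the last third; for related steps textbooks know this direction, the more downhill the earlier the saddle point, as the Hammond postulate. For steps of this kind the more reliable ωB97M-V/def2-TZVP puts the reaction energy about 6 kcal/mol lower than B3LYP-D3(BJ)/def2-SVP does, which would make it about -13 kcal/mol for this step. At ωB97M-V/def2-TZVP the median reaction energy for this step's class would be about -13 kcal/mol in place of -7.0 kcal/mol.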